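In the reactant `C[S@@:5](=O)[O:2][CH2:1][C:3](C=O)=[CH2:9]`, sulfur S5 carries a methyl group and an oxo oxygen, and C3 carries a formyl group. The product is `C[S@:5](=O)([CH2:9][C:3](C=O)=[CH2:1])=[O:2]`.

The step drawn here, read from left to right, is a [2,3] rearrangement of an allyl sulfinate to an allyl sulfone.

What lies between the two reacting ends? In the reactant, O2 links S5 to the methylene carbon C1, C1 is bound to C3, and the double bond of C3 runs to the methylene end C9. Each of C1 and C9 carries two hydrogens.

Which bonds change? C9-S5 forms and C1-O2 breaks. C3-C1 rises to a double bond, C9-C3 drops to a single bond, and O2-S5 rises to a double bond.

What do the reacting atoms make at the saddle point? S5, O2, C1, C3 and C9 form a ring of five atoms.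

The level is B3LYP-D3(BJ)/def2-SVP throughout, and the kind of energy is electronic; every barrier is taken from the reactant at its lowest located minimum; the geometries are those optimised in the gas phase, and a solvent model enters by single-point energies on them.

For this step a barrier of 31.3 kcal/mol in a conductor-like polarizable continuum model of acetonitrile stands beside one of 31.7 kcal/mol in the SMD (solvation model based on density) continuum model of acetonitrile; that makes a shift of +0.4 kcal/mol.

Looking at all 96 counted steps of this class, the shifts centre on a median of +0.5 kcal/mol, with eight of ten inside +0.3 kcal/mol to +0.9 kcal/mol; this step is one of the counted; it lies within that span.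

For a further step that belongs to this class, to get the barrier in the SMD model of acetonitrile, add 0.5 kcal/mol to the one in the conductor-like model of acetonitrile; the margin on that is 0.4 kcal/mol, the farthest that the span runs from its median; the margin is as wide as the shift scatters in the class and says nothing of a model's accuracy; at 0.4 kcal/mol the margin is over half of the median's 0.5 kcal/mol: the rule says which way the barrier shifts rather than how far.

On the present step 31.3 kcal/mol plus 0.5 kcal/mol comes out at 31.8 kcal/mol, and the calculation in the SMD model of acetonitrile has 31.7 kcal/mol; the gap, 0.1 kcal/mol, lies inside the margin; without the 0.5 kcal/mol of the rule the gap is 0.4 kcal/mol.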